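The question is this: for the step `CC(=O)[N-:8]/[N+:1](C)=[N:9]/C.c1cncc([C:5]#[CH:6])c1>>CC(=O)[N:8]1[N:1](C)[N:9](C)[C:5](c2cccnc2)=[CH:6]1`, how high is the barrier, how long are the two forming bonds at the transition state, and what kind of transition state is it?

The forecaster thought of the left-hand molecule as a chain of three nitrogens whose negative end N8 carries the acetyl group. It reasoned that N1 bore the positive charge and a methyl group, and that N9 carried a methyl group and a double bond to N1. The forecaster reasoned that the acetyl group would pull electron density from N8 into its carbonyl. N8 was therefore expected to be less strongly nucleophilic than an anionic nitrogen might be. The forecaster judged N8 to be the more open end as well. The forecaster pictured N8 meeting the unsubstituted alkyne carbon C6; it thought that carbon the more exposed and more electrophilic end of the alkyne. N9 would have to reach the internal carbon C5, which would be shielded by the pyridyl ring. Developing radical or anionic character at C5 was thought to be stabilized by conjugation with that ring. From all this the forecaster concluded that N8-C6 should be noticeably more advanced than N9-C5 at the transition state, and it guessed a length for each.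

For the barrier, the forecaster reasoned that the nitrogen framework was high in energy and that two new sigma bonds would bring a large gain. It thought the acetyl group would dampen this reactivity somewhat, and it judged the alkyne only modestly activated by the electron-poor pyridyl ring. From that balance the forecaster guessed a figure for the barrier. The forecaster expected partial bonds of intermediate length and a transition state that would be central.

As drawn, from left to right, this step is a 1,3-dipolar cycloaddition of an azimine to an alkyne. Partner A is `C/[N:9]=[N+:1](\C)[N-:8]C(C)=O`, which bears N1, N8 and N9, and partner B is `[CH:6]#[C:5]c1cccnc1`, which bears C5 and C6. N1 stands between N8 and N9, and C5 carries the pyridine ring while C6 carries a hydrogen. N9-C5 and N8-C6 are the bonds that form, so a ring of five atoms closes, made of N8, N1, N9, C5 and C6.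

The saddle point that links the two ends of the path carries a single imaginary frequency of 350i cm-1. The path has a single stage. On the N9 side the optimised structure has N9-C5 measuring 2.27 Å at the transition state, against N9-C5 measuring 1.41 Å at the product end of the path. The blind forecast of 2.33 Å for N9-C5 at the transition state came out 0.06 Å too long, which counts as a hit. Across the ring on the acetyl side, the calculation places N8-C6 measuring 2.05 Å, against N8-C6 measuring 1.41 Å at the product end of the path. The blind forecast of 2.15 Å for N8-C6 at the transition state came out 0.10 Å too long, which counts as a hit.

Next is the energy of reaching this geometry. What follows is electronic energy at ωB97M-V/def2-TZVP on geometries from B3LYP-D3(BJ)/def2-SVP in the gas phase wherever nothing else is named, with each barrier counted from the complex of the two partners. The height can be split into what it costs to bend each partner into its saddle-point shape and what the bent partners then gain from each other. The 9.8 kcal/mol of electronic energy to distort partner A, the 9.9 kcal/mol of electronic energy to distort partner B and the electronic interaction energy of -15.2 kcal/mol between them add up to the barrier of 4.5 kcal/mol in electronic energy above the separated molecules at B3LYP-D3(BJ)/def2-SVP in the gas phase. The whole step comes with a -45.5 kcal/mol reaction energy in electronic energy between the minima at the two ends of the path at ωB97M-V/def2-TZVP//B3LYP-D3(BJ)/def2-SVP in the gas phase. For the climb, the calculation arrives at a 19.6 kcal/mol barrier in electronic energy above the complex of the two partners at ωB97M-V/def2-TZVP//B3LYP-D3(BJ)/def2-SVP in the gas phase. The blind forecast of 17.0 kcal/mol for the barrier in electronic energy above the complex of the two partners at ωB97M-V/def2-TZVP//B3LYP-D3(BJ)/def2-SVP in the gas phase came out 2.6 kcal/mol too low.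

What remains is the look of the transition state. Between the frontier orbitals of the two partners, the gap from the HOMO of partner A to the LUMO of partner B at B3LYP-D3(BJ)/def2-SVP, 4.6 eV, is smaller than the gap from the HOMO of partner B to the LUMO of partner A at B3LYP-D3(BJ)/def2-SVP, 5.1 eV. The bond orders are of Wiberg's kind, in the IAO basis and the charges are IAO charges, at B3LYP-D3(BJ)/def2-SVP. Partner A has given up 0.07 e of charge at the transition state, and partner B has taken up 0.07 e of charge at the transition state. The two forming bonds carry an N9-C5 bond order of 0.27 at the transition state and an N8-C6 bond order of 0.38. The bonds already in place carry an N9-N1 bond order of 1.39, an N1-N8 bond order of 1.21 and a C5-C6 bond order of 2.42. How far have the forming bonds come? N9-C5 has made 25% of its change in bond order, and N8-C6 has made 36% of its change in bond order. On average the two forming bonds stand at 30% of their change in bond order, with a synchronicity of 0.83 at the transition state. The blind forecast that the transition state would be central does not hold: the saddle point is early.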